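`[CH2:5]=[O+:1][O-:8].C[C:3]1=[CH:2]CCCC1=O`

What happens to the barrier when I swap the group on C3 of this ring ketone, and what else changes along with it?

Good question, so let us take it slowly. One position varies, C3, and four groups are tried on it: methyl, chloro, fluoro and methoxy. Draw the methyl member: `[CH2:5]=[O+:1][O-:8].C[C:3]1=[CH:2]CCCC1=O>>C[C@@:3]12C(=O)CCC[C@@H:2]1[O:8][O:1][CH2:5]2`. The small partner is `C=[O+][O-]`, and the ring partner is `C[C:3]1=[CH:2]CCCC1=O`. The other three members keep that small partner and carry a different group on C3: `O=C1CCCC=C1Cl`, `O=C1CCCC=C1F` and `COC1=CCCCC1=O`.

What do all four share? Two bonds are made in the same step: C5-C3 forms and O8-C2 forms. Then C5-O1 drops to a single bond, and C3-C2 drops to a single bond as well. Each product carries a new five-membered ring fused to the six-membered ring of the ketone, and the two oxygen atoms of the small partner stay bonded to each other inside the new ring.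

Now, where does the varied group sit? C3 and C2 are the two carbons of the ring's double bond. C3 is also bonded to the carbonyl carbon, and C2 bears a hydrogen. C5, the methylene end of the small partner, bonds to C3, and O8, its oxygen end, bonds to C2. The group therefore stands directly on a reacting atom. By the atom bonded to C3, the members fall into three sets: carbon in the methyl member, oxygen in the methoxy member, and a halogen in the chloro and fluoro members.

Three questions lie open. How high is each barrier? What do the reacting atoms look like at the transition state? Which other quantity goes along with the barrier, if any does?

Before any energy, note that what follows is electronic energy at ωB97M-V/def2-TZVP on geometries from B3LYP-D3(BJ)/def2-SVP in the gas phase wherever nothing else is named, with each barrier counted from the separated molecules. Begin with a pair from two different sets, where the barrier in electronic energy above the separated molecules at ωB97M-V/def2-TZVP//B3LYP-D3(BJ)/def2-SVP in the gas phase for the chloro member, -5.5 kcal/mol, is lower than that for the methyl member, -4.4 kcal/mol. Now set the remaining two members side by side: the barrier in electronic energy above the separated molecules at ωB97M-V/def2-TZVP//B3LYP-D3(BJ)/def2-SVP in the gas phase for the fluoro member, -5.0 kcal/mol, is lower than that for the methoxy member, -3.6 kcal/mol. The spread across the four comes to a range of 1.9 kcal/mol between the lowest and the highest value of the barrier in electronic energy above the separated molecules at ωB97M-V/def2-TZVP//B3LYP-D3(BJ)/def2-SVP in the gas phase in the series.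

Next, the saddle point itself. For what comes now, the bond orders are of Wiberg's kind, in the IAO basis and the charges are IAO charges, at B3LYP-D3(BJ)/def2-SVP. As for its place on the path, the transition state is early in all four members. Look at the distance between the methylene end and the ring carbon that bears the group: in rising order of the length of C5-C3 at the transition state: the methoxy member, 2.36 Å; the fluoro member, 2.43 Å, and the methyl member, 2.44 Å, and the chloro member, 2.45 Å, about the same. Then look across the other new bond: in rising order of the length of O8-C2 at the transition state: the methoxy member, 2.21 Å, and the chloro member, 2.22 Å, and the fluoro member, 2.24 Å, about the same; the methyl member, 2.33 Å.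

Which of the two new bonds has come further? For two of the members, O8-C2 and C5-C3 are about equally far along at the transition state of the methyl member, and O8-C2 and C5-C3 are about equally far along at the transition state of the methoxy member. The same question put to the halogen set has this answer for one of its members: O8-C2 and C5-C3 are about equally far along at the transition state of the fluoro member.

Now the charges, one atom at a time. Begin with the ring carbon that takes up the oxygen end: in rising order of the charge on C2 at the transition state: the methoxy member, -0.08 e, and the fluoro member, -0.06 e, about the same; the chloro member, -0.03 e, and the methyl member, -0.03 e, about the same. Turn then to the atom that bears the varied group: in rising order of the charge on C3 at the transition state: the chloro member, -0.11 e; the methyl member, -0.07 e; the methoxy member, 0.12 e; the fluoro member, 0.18 e.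

Does the charge on C3 at the transition state go along with the barrier?

Among the four members, in two of the three pairs that differ in both, the lower barrier in electronic energy above the separated molecules at ωB97M-V/def2-TZVP//B3LYP-D3(BJ)/def2-SVP in the gas phase goes with the more negative charge on C3 at the transition state, in the other one with the more positive: the two do not go one way together.

Now the reaction energies. For the ring product of each member, in rising order of the reaction energy in electronic energy between the separate, relaxed molecules of the two sides at ωB97M-V/def2-TZVP//B3LYP-D3(BJ)/def2-SVP in the gas phase: the chloro member, -68.0 kcal/mol; the fluoro member, -66.9 kcal/mol, and the methyl member, -66.4 kcal/mol, about the same; the methoxy member, -65.3 kcal/mol.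

Does the reaction energy go along with the barrier here?

Among the four members, in every pair that differs in both, the lower barrier in electronic energy above the separated molecules at ωB97M-V/def2-TZVP//B3LYP-D3(BJ)/def2-SVP in the gas phase goes with the lower reaction energy between the separate, relaxed molecules of the two sides.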